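`C/[CH:4]=[CH:6]\[CH2:1][O:3]/[CH:2]=[CH:5]/OC(F)(F)F`

The bonds that change in this step run round six atoms: C1, O3, C2, C5, C4 and C6. In the reactant `C/[CH:4]=[CH:6]\[CH2:1][O:3]/[CH:2]=[CH:5]/OC(F)(F)F` the chain is open between its two ends, C5 and C4. O3 links the methylene carbon C1 to the vinylic carbon C2. C5 carries the trifluoromethoxy group and C4 carries a methyl group. In the product `C[C@H:4]([CH:6]=[CH2:1])[C@H:5](OC(F)(F)F)[CH:2]=[O:3]` the connectivity has been turned round. C5-C4 forms, and O3-C1 breaks. C2-O3 rises to a double bond, giving the aldehyde, and C1-C6 rises to a double bond, giving the terminal vinyl group. C5-C2 drops to a single bond, and C6-C4 drops to a single bond. Both C4 and C5 become stereocentres in the product.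

At the saddle point the reacting atoms form a ring of six atoms, and its shape is a boat. The saddle point and the minima on both sides were optimised at B3LYP-D3(BJ)/def2-SVP in the gas phase; each of the other levels considered below enters as a single point on those structures.

What this case can show is limited to one matter. How does the barrier of this one rearrangement differ when the same structures are evaluated at another level? By how much, and in which direction? A convention is needed before any energy is quoted: unless something else is named, an energy here is an electronic energy at B3LYP-D3(BJ)/def2-SVP in the gas phase, and a barrier is counted from the reactant at its lowest located minimum.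

The shifts are taken before the barriers. Where the level keeps the B3LYP name, going from B3LYP-D3(BJ)/def2-SVP to B3LYP/6-31G(d)//B3LYP-D3(BJ)/def2-SVP, in electronic energy in the gas phase, raises the barrier, counted from the reactant at its lowest located minimum, by 3.3 kcal/mol. With the second family of levels and the split-valence basis set, going from B3LYP-D3(BJ)/def2-SVP to ωB97X-D/def2-SVP//B3LYP-D3(BJ)/def2-SVP, in electronic energy in the gas phase, raises the barrier, counted from the reactant at its lowest located minimum, by 8.1 kcal/mol. With the triple-zeta basis set in its place, going from B3LYP-D3(BJ)/def2-SVP to ωB97X-D/def2-TZVP//B3LYP-D3(BJ)/def2-SVP, in electronic energy in the gas phase, raises the barrier, counted from the reactant at its lowest located minimum, by 7.8 kcal/mol.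

These three statements concern this saddle point alone and carry no judgement on which level is to be trusted.

Which reaction energy goes with each level? At the geometry's own level the computation yields a reaction energy in electronic energy between the separate, relaxed molecules of the two sides at B3LYP-D3(BJ)/def2-SVP in the gas phase that comes to -18.3 kcal/mol. Next in the order stands a reaction energy in electronic energy between the separate, relaxed molecules of the two sides at B3LYP/6-31G(d)//B3LYP-D3(BJ)/def2-SVP in the gas phase that comes to -16.2 kcal/mol. The third entry is a reaction energy in electronic energy between the separate, relaxed molecules of the two sides at ωB97X-D/def2-SVP//B3LYP-D3(BJ)/def2-SVP in the gas phase that comes to -20.1 kcal/mol. The fourth entry is a reaction energy in electronic energy between the separate, relaxed molecules of the two sides at ωB97X-D/def2-TZVP//B3LYP-D3(BJ)/def2-SVP in the gas phase that comes to -19.0 kcal/mol.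

There remain the barriers themselves, in the same order of levels: keeping the structures of the saddle point and of the minima on both sides as B3LYP-D3(BJ)/def2-SVP gave them, the barrier in electronic energy above the reactant at its lowest located minimum in the gas phase is 29.6 kcal/mol at B3LYP-D3(BJ)/def2-SVP, 32.8 kcal/mol at B3LYP/6-31G(d), 37.7 kcal/mol at ωB97X-D/def2-SVP and 37.4 kcal/mol at ωB97X-D/def2-TZVP.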